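`COC(=O)c1ccc([C:8]#[N+:1][CH-:6][C:4](C)=[CH2:2])cc1>>COC(=O)c1ccc([C:8]2=[N:1][CH:6]=[C:4](C)[CH2:2]2)cc1`

`CC(C)(C)[C:8]#[N+:1][CH-:6][C:4](C)=[CH2:2]>>CC(C)(C)[C:8]1=[N:1][CH:6]=[C:4](C)[CH2:2]1`

Each of the two reactions drawn here, read from left to right, is a 1,5-electrocyclisation of a C-vinyl nitrile ylide.

Same in both: a chain of five atoms, running C8, N1, C6, C4, C2, with a methyl group on C4. Each reactant is overall neutral and carries formal charges, plus on N1 and minus on C6. C8 is triply bonded to N1. C6 carries one hydrogen and links N1 to C4. C4 is double-bonded to C2, the terminal methylene carbon. So C8, N1 and C6 make up the nitrile ylide, and C4 and C2 are the vinyl unit on C6.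

The bond changes are shared by both reactions. C8-C2 forms, joining the two ends of the chain, so a ring closes. No bond breaks outright as drawn. C8-N1 is drawn triple on the left and double on the right. C4-C2 drops to a single bond, and C6-C4 rises to a double bond. The formal charges are gone on the right.

The one difference is the group on C8, an atom that gains a bond. The 4-(methoxycarbonyl)phenyl member has a benzene ring there, with the ester group para to C8. The tert-butyl member has a quaternary carbon there, bearing three methyl groups.

Each product is a neutral ring of five atoms, four carbons and one nitrogen, with C2 as a ring methylene between C4 and C8.

One set of geometries, from the gas phase, serves both media; a barrier means, for both members, the height above the reactant at its lowest located minimum; which barrier is the lower is said only for gaps over 1.0 kcal/mol; electronic energy and the level B3LYP-D3(BJ)/def2-SVP hold for every barrier here.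

In the gas phase, the 4-(methoxycarbonyl)phenyl member has a barrier of 12.6 kcal/mol and the tert-butyl member one of 13.7 kcal/mol; between the two lies a gap of 1.1 kcal/mol, the 4-(methoxycarbonyl)phenyl member being the lower.

For the 4-(methoxycarbonyl)phenyl member the barrier in a conductor-like polarizable continuum model of acetonitrile is 12.7 kcal/mol, for the tert-butyl member it is 13.3 kcal/mol; the gap, 0.6 kcal/mol, is too close to call.

Going from the gas phase to the conductor-like model of acetonitrile, the barrier of the 4-(methoxycarbonyl)phenyl member moves by +0.1 kcal/mol, that of the tert-butyl member by -0.4 kcal/mol; the gap, the tert-butyl member's barrier less the 4-(methoxycarbonyl)phenyl member's, goes from +1.1 kcal/mol to +0.6 kcal/mol: a move of 0.5 kcal/mol.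

Across 112 counted pairs of 98 reactions in this class, the sizes of the moves have these medians: 0.3 kcal/mol for a barrier, 0.3 kcal/mol for a gap; for eight of ten gaps the move is 0.5 kcal/mol or less; 57 of the pairs have a gap that is called in the gas phase: in the conductor-like model of acetonitrile the order is kept in 48 of these, turned round in none and too close to call in 9; this pair is among those counted.

Should a further pair of this class come up, the gap in the gas phase carries over to the conductor-like model of acetonitrile as it is, within 0.5 kcal/mol in eight cases of ten; a barrier by itself moves by 0.3 kcal/mol in the median, no further than a gap (0.3 kcal/mol); these numbers are on the change of medium alone, not on how true the continuum model is.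

This pair's gap moves by 0.5 kcal/mol, within the 0.5 kcal/mol that eight of ten keep; the 4-(methoxycarbonyl)phenyl member has the lower barrier in the gas phase; in the conductor-like model of acetonitrile the two are too close to call.

How often such an estimate holds was counted on some computed cases of the class; for further cases it may hold less often.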